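Start with the groups in `c1ccc([C:8]#[N+:6][S-:5])cc1.CCO[C:1]#[CH:4]>>CCO[c:1]1[s:5][n:6][c:8](-c2ccccc2)[cH:4]1`. C8 carries a phenyl ring and is joined to N6, which in turn carries S5; the drawing puts a formal plus on N6 and a formal minus on S5. On the other partner, C1 carries an ethoxy group through its oxygen, and its neighbour C4, at the end of the alkyne, carries a hydrogen. Two bonds form, C8-C4 and S5-C1. The product has a five-membered ring holding S5, N6, C8, C4 and C1, with the phenyl ring on C8, the ethoxy group on C1 and the hydrogen on C4.

The step drawn here, read from left to right, is a 1,3-dipolar cycloaddition of a nitrile sulfide to an alkyne.

The drawing tells me where the atoms go, and it carries no energy. The saddle point and the minima on both sides were optimised at B3LYP-D3(BJ)/def2-SVP, and every other level here is a single point on those geometries. A chemist sizing up this pair of reagents wants the climb from the two separate molecules to the saddle point. How high is it, and how far does that number differ from level to level?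

The level is B3LYP-D3(BJ)/def2-SVP in the gas phase, the energies are given in electronic energy and a barrier is counted from the separated molecules, unless something else is named. Take the dispersion term first. At B3LYP-D3(BJ)/def2-SVP, in electronic energy, the D3(BJ) dispersion term lowers the barrier, counted from the separated molecules, by 6.6 kcal/mol. Next comes the change of basis set alone. Going from B3LYP-D3(BJ)/def2-SVP to B3LYP-D3(BJ)/def2-TZVP//B3LYP-D3(BJ)/def2-SVP, in electronic energy in the gas phase, raises the barrier, counted from the separated molecules, by 2.2 kcal/mol.

Now the barriers themselves, starting from the level of the geometry. With the saddle point and the minima on both sides kept as optimised at B3LYP-D3(BJ)/def2-SVP, the barrier in electronic energy above the separated molecules in the gas phase comes to 8.1 kcal/mol at B3LYP-D3(BJ)/def2-SVP, 14.7 kcal/mol at B3LYP/def2-SVP and 10.3 kcal/mol at B3LYP-D3(BJ)/def2-TZVP.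

The other end of the step raises its own question: what is the energy change from the two starting molecules to the finished ring compound? The calculation gives a reaction energy of -85.9 kcal/mol at B3LYP-D3(BJ)/def2-SVP in the gas phase, in electronic energy, between the separate, relaxed molecules of the two sides. Beside it stands a reaction energy of -78.7 kcal/mol at B3LYP/def2-SVP//B3LYP-D3(BJ)/def2-SVP in the gas phase, in electronic energy, between the separate, relaxed molecules of the two sides. The third value is a reaction energy of -83.2 kcal/mol at B3LYP-D3(BJ)/def2-TZVP//B3LYP-D3(BJ)/def2-SVP in the gas phase, in electronic energy, between the separate, relaxed molecules of the two sides.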